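Bonds to make and break in `COC(=O)C[N@H+:4](C)[BH3-:8].C[CH:9]=[O:2]>>COC(=O)C[N:4](C)[BH2:8].C[CH2:9][OH:2]`: H4-O2 and H8-C9 form, H4-N4 and B8-H8 break. As drawn, from left to right, this step is a transfer of two hydrogens from an amine borane to a carbonyl group. Start with the amine borane, `[BH3-:8][N@@H+:4](C)CC(=O)OC`. N4 bears a positive formal charge and four substituents: a methyl group, the methylene carbon of an arm ending in a methyl ester, H4 and B8. B8 bears a negative formal charge and three hydrogens, one of them H8. The two hydrogens to keep an eye on therefore stand on neighbouring atoms, H4 on N4 and H8 on B8. The other molecule, `C[CH:9]=[O:2]`, is acetaldehyde. C9 is its carbonyl carbon, with a methyl group and one hydrogen, and O2 is its carbonyl oxygen, double-bonded to C9 and bearing no hydrogen. New on the product side: in ethanol, `C[CH2:9][OH:2]`, C9 bears the former H8, O2 bears the former H4, and C9-O2 drops to a single bond. In `[BH2:8][N:4](C)CC(=O)OC`, N4 has three neighbours and no hydrogen, B8 has two hydrogens, and neither atom bears a formal charge. In this class two molecules meet at the saddle point; its barriers here are measured from the separated molecules, at B3LYP-D3(BJ)/def2-SVP, on that level's own geometries and harmonic frequencies, each gas ideal at 1 atm, 298.15 K. A Gibbs free energy of activation adds to the electronic barrier the changes in zero-point energy, thermal enthalpy and, times minus the temperature, entropy. The correction of +11.1 kcal/mol carries this step's electronic barrier, 3.8 kcal/mol, to the barrier in free energy, 14.9 kcal/mol. +12.6 kcal/mol is the entropy term by itself: where two molecules moved and turned freely, one unit does so at the saddle point, and the rest has become vibration. +10.5 kcal/mol is the median correction over 63 of the class's steps, and +9.6 kcal/mol to +11.5 kcal/mol holds four in five of them; the step told here lies inside that range. To estimate a further step of this class, add 10.5 kcal/mol to its electronic barrier and expect to be within 1.0 kcal/mol, as for at least four in five counted steps. On this step the rule predicts 14.3 kcal/mol, the calculation finds 14.9 kcal/mol, 0.6 kcal/mol away, inside the margin. With the geometries unchanged, a better level, ωB97M-V/def2-TZVP, gives this step an electronic barrier of 10.8 kcal/mol.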